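The question is where the transition state lies on the path of this step, how far the two new bonds have come there, and how high the barrier is. At the reactant end of the path the two molecules stand as on the left of the drawn step: `[CH2:3]=[O+:7][O-:9].CC[C:1](C)=[CH2:2]>>CC[C@@:1]1(C)[CH2:3][O:7][O:9][CH2:2]1`. The step drawn here, read from left to right, is a 1,3-dipolar cycloaddition of a carbonyl oxide to an alkene. Throughout, charges are IAO charges and bond orders are Wiberg bond orders in the IAO basis.

One molecule, `[CH2:3]=[O+:7][O-:9]`, is a chain of three heavy atoms: C3 is double-bonded to O7, O7 carries the positive formal charge, and O9 at the other end carries the negative one. The other molecule, `CC[C:1](C)=[CH2:2]`, is an alkene: C1 bears a methyl group and an ethyl group and is double-bonded to C2, a methylene end. On the right of the step stands `CC[C@@:1]1(C)[CH2:3][O:7][O:9][CH2:2]1`, a saturated ring of five atoms with an oxygen-oxygen bond in it. Going round that ring from C1, the atoms are C3, O7, O9 and C2.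

Two bonds form: C3-C1 joins the carbon end of the dipole to the alkene carbon with the two alkyl groups, and O9-C2 joins its oxygen end to the methylene end. C3-O7 drops to a single bond, and C1-C2 drops to a single bond. The formal charges on O7 and O9 are gone on the right, and there C1 has four carbon neighbours: the methyl group, the ethyl group, C3 and C2. The transition state has the endo shape, with the methyl group on C1 as the reference group.

Where does the transition state lie? The transition state comes at 36% of the stretch of the path in which the bonds change. How far have the two forming bonds come at that point? The two forming bonds have made 21% of their change in bond order at the transition state, on average: by that measure (under 40% early, over 60% late) it is early; where it lies on the way, in per cent of the stretch, is another measure.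

The energies come next. Energies are given in electronic energy at B3LYP-D3(BJ)/def2-SVP in the gas phase, unless something else is named, and a barrier is counted from the complex of the two partners. How high is the barrier? The calculation gives a 3.7 kcal/mol barrier in electronic energy above the complex of the two partners at B3LYP-D3(BJ)/def2-SVP in the gas phase. Beside it stands a 5.3 kcal/mol barrier in electronic energy above the complex of the two partners at ωB97M-V/def2-TZVP//B3LYP-D3(BJ)/def2-SVP in the gas phase. The path runs in one stage.

The pairs to look at next are C3 with C1 and O9 with C2: 50% into the stretch of the path in which the bonds change, the electronic energy at B3LYP-D3(BJ)/def2-SVP in the gas phase stands at 1.9 kcal/mol above the complex of the two partners; C3-C1 is 2.18 Å long (bond order 0.40), O9-C2 is 2.26 Å long (0.36). The bonds to read at the next point are again C3-C1 and O9-C2: 99% into that stretch the energy stands at -46.6 kcal/mol; C3-C1 is 1.59 Å long (bond order 0.94), O9-C2 is 1.60 Å long (0.89).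

At 99% of that stretch the path is not yet at its end: the energy there lies 11.3 kcal/mol above the minimum at the product end of the path. The step has a reaction energy in electronic energy between the minima at the two ends of the path at B3LYP-D3(BJ)/def2-SVP in the gas phase that comes to -57.9 kcal/mol.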